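`CC(C)[C@@:9](C)([CH3:7])[O:8][CH:5]=[O:6]`

At the reactant end of the path stands a formate ester of a tertiary alcohol. C9 carries two methyl groups and an isopropyl group, and C7 is one of those two methyl carbons. C9 is also joined to the ester oxygen O8, O8 to the formyl carbon C5, and C5 to the carbonyl oxygen O6. H7 is one of the three hydrogens on C7. With labels on the reacting atoms, the step is drawn as `CC(C)[C@@:9](C)([CH3:7])[O:8][CH:5]=[O:6]>>CC(C)[C:9](C)=[CH2:7].[O:8]=[CH:5][OH:6]`. The step drawn here, read from left to right, is an ester pyrolysis (syn elimination of an acid from a carboxylic or carbonic ester).

Comparing the two sides, H7 moves from C7 to O6, so H7-C7 breaks and H7-O6 forms. C9-O8 breaks as well, and the molecule comes apart into two products, the alkene `[CH2:7]=[C:9](C)C(C)C` and formic acid `[O:8]=[CH:5][OH:6]`. In the same step C7-C9 rises to a double bond, O8-C5 rises to a double bond and C5-O6 drops to a single bond. The isopropyl group and the remaining methyl group stay on C9 throughout. At the transition state the reacting atoms form a ring of six atoms: H7, C7, C9, O8, C5 and O6.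

For what follows, energies are given in electronic energy at B3LYP-D3(BJ)/def2-SVP in the gas phase, unless something else is named, and a barrier is counted from the minimum at the reactant end of the path. Bond orders are Wiberg bond orders in the IAO basis.

The atoms to watch along the path are H7, C9 and O8. In the calculation, 26% into the stretch of the path in which the bonds change, the electronic energy at B3LYP-D3(BJ)/def2-SVP in the gas phase stands at 20.5 kcal/mol above the minimum at the reactant end of the path; H7-O6 is 1.84 Å long (bond order 0.05), H7-C7 is 1.10 Å long (0.87), C9-O8 is 1.85 Å long (0.64).

Where does the transition state lie? The transition state lies at 69% of the stretch of the path in which the bonds change. How high does that saddle point stand? The calculation gives a 36.0 kcal/mol barrier in electronic energy above the minimum at the reactant end of the path at B3LYP-D3(BJ)/def2-SVP in the gas phase. Beside it stands a 40.4 kcal/mol barrier in electronic energy above the minimum at the reactant end of the path at ωB97M-V/def2-TZVP//B3LYP-D3(BJ)/def2-SVP in the gas phase. How far have the three forming and breaking bonds come there? The three forming and breaking bonds have made 53% of their change in bond order at the transition state, on average: by that measure (under 40% early, over 60% late) it is central; where it lies on the way, in per cent of the stretch, is another measure.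

Do H7-C7 and H7-O6 change together or one after the other? Along the path H7-C7 and H7-O6 change together. And at what point of the stretch does each of the three drawn bonds reach the middle of its change? C9-O8 is half changed at 53% of the stretch of the path in which the bonds change; H7-C7 is half changed at 70% of that stretch; H7-O6 is half changed at 72% of that stretch.

Next look at H7, placed between C7 and O6, and at C9-O8. On the computed path, 74% into the stretch of the path in which the bonds change, the electronic energy at B3LYP-D3(BJ)/def2-SVP in the gas phase stands at 34.5 kcal/mol above the minimum at the reactant end of the path; H7-O6 is 1.26 Å long (bond order 0.44), H7-C7 is 1.38 Å long (0.39), C9-O8 is 2.24 Å long (0.14). At 74% of that stretch the path is not yet at its end: the energy there lies 27.1 kcal/mol above the minimum at the product end of the path. The step comes out with a reaction energy of 7.4 kcal/mol in electronic energy between the minima at the two ends of the path at B3LYP-D3(BJ)/def2-SVP in the gas phase.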